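Which bonds change in the step `N#C[C@@H:2]1[C:3](=O)[CH:7]=[C:4]1c1ccc(C(F)(F)F)cc1>>N#C/[CH:2]=[C:4](/c1ccc(C(F)(F)F)cc1)[CH:7]=[C:3]=O`, what stands on the atoms that react, and what does the calculation give for this step and for a further one of its class?

C2 carries the cyano group and one hydrogen, C3 carries the carbonyl oxygen, C7 carries one hydrogen, and C4 carries a phenyl ring with a trifluoromethyl group para to the point of attachment. As drawn, from left to right, this step is an electrocyclic ring opening of a cyclobutenone to a vinylketene.

The reactant `N#C[C@@H:2]1[C:3](=O)[CH:7]=[C:4]1c1ccc(C(F)(F)F)cc1` is the cyclobutenone, and its ring has four carbon atoms. Around that ring the atoms run C2, C3, C7, C4 and back to C2, with the carbon-carbon double bond between C7 and C4. C2 is a stereocentre, and C3 is a ketone carbon flanked by C2 and C7. The product `N#C/[CH:2]=[C:4](\[CH:7]=[C:3]=O)c1ccc(C(F)(F)F)cc1` is the vinylketene, an open chain in which C2, C4, C7, C3 and the oxygen stand in a row.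

The C3-C2 bond breaks. No new bond joins two atoms that were apart in the reactant. C4-C2 rises to a double bond, and C2 is an alkene carbon in the product. C7-C4 drops to a single bond. C3-C7 rises to a double bond, and C3 becomes the central carbon of the ketene, with one double bond to C7 and one to oxygen.

Reaction energies are differences between the minima at the two ends of the path; all energies are electronic energies in the gas phase; both levels are run on one set of geometries, from B3LYP-D3(BJ)/def2-SVP. The reaction energy of this step is -5.9 kcal/mol at M06-2X/def2-TZVP, -3.7 kcal/mol at ωB97M-V/def2-TZVP: the reaction energy shifts by +2.2 kcal/mol. For this class (127 counted steps), the shift has its median at +2.6 kcal/mol; +2.1 kcal/mol to +3.4 kcal/mol holds eight of ten; among those counted, this step lies inside that span. Given a further step of the class, add 2.6 kcal/mol to its reaction energy at M06-2X/def2-TZVP to estimate the one at ωB97M-V/def2-TZVP, allowing 0.8 kcal/mol, as far as that span reaches from the median; the margin tells how well the one level can stand in for the other in this class, not how accurate either is. Applied to this step, the rule turns -5.9 kcal/mol into -3.3 kcal/mol (plus 2.6 kcal/mol), where ωB97M-V/def2-TZVP gives -3.7 kcal/mol, 0.4 kcal/mol away, inside the margin.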